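`C1CC([C:7]([CH:3]=[C:2]=[O:9])=[O:1])C1.CO[C:10]#[CH:6]>>CO[c:10]1[o:1][c:7](C2CCC2)[cH:3][c:2](=[O:9])[cH:6]1`

`C1CC([C:7]([CH:3]=[C:2]=[O:9])=[O:1])C1.C[C:10]#[CH:6]>>C[c:10]1[o:1][c:7](C2CCC2)[cH:3][c:2](=[O:9])[cH:6]1`

As drawn, from left to right, either reaction is a [4+2] cycloaddition of an alpha-oxoketene with an alkyne to a 4H-pyran-4-one.

Single change: the methoxy member has a methoxy group on C10 of the alkyne, and the methyl member has a methyl group there. Everything else in the two drawings is shared. The other partner is the same molecule in both reactions: a cyclobutyl ring on the ketone carbon C7, which carries O1 and is joined through C3 to the ketene carbon C2, with O9 on C2. The alkyne is terminal: C10 is triple-bonded to C6, and C6 carries a hydrogen. Two bonds form, O1-C10 and C2-C6, and no bond breaks as drawn. The rest is a reshuffle of bond types: O1-C7 drops to a single bond, C3-C2 drops to a single bond, C7-C3 rises to a double bond, and the triple bond C10-C6 becomes a double bond. The changed group sits directly on C10, an atom that gains a bond, attached through its oxygen in the methoxy member and through its carbon in the methyl member. Each product is a six-membered ring with one ring oxygen. Going round it: O1, C7, C3, C2, C6, C10. The cyclobutyl ring stays on C7, and O9 stays on C2 as the carbonyl oxygen of the ring.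

The kind of energy and the level stay the same throughout: electronic energy, at B3LYP-D3(BJ)/def2-SVP; two barriers that lie 1.0 kcal/mol or less apart count as too close to call; both members' barriers are counted from the separated molecules; both media use one set of geometries, optimised in the gas phase.

The methoxy member's barrier stands at 2.9 kcal/mol and the methyl member's at 12.1 kcal/mol in the gas phase, a gap of 9.2 kcal/mol with the methoxy member as the lower.

For the methoxy member the barrier in a conductor-like polarizable continuum model of toluene is 4.7 kcal/mol, for the methyl member it is 13.6 kcal/mol, a gap of 8.9 kcal/mol with the methoxy member as the lower.

Set against the gas phase, the conductor-like model of toluene moves the methoxy member's barrier by +1.8 kcal/mol and the methyl member's by +1.5 kcal/mol; the methyl member's barrier less the methoxy member's makes a gap of +9.2 kcal/mol before the change and of +8.9 kcal/mol after, a move of 0.3 kcal/mol.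

With 301 pairs of 218 reactions of this class counted, the sizes of the moves have these medians: 1.4 kcal/mol for a barrier, 0.2 kcal/mol for a gap; for eight of ten gaps the move is 0.4 kcal/mol or less; counted over the 196 pairs whose gap is called in the gas phase: the same order in the conductor-like model of toluene in 181, the other order in none, too close to call in 15; this pair is among those counted.

Where a further pair of the class comes in, the gap in the gas phase stands for the gap in the conductor-like model of toluene, give or take 0.4 kcal/mol in eight cases of ten; the barriers themselves move at least twice as far: 1.4 kcal/mol in the median against 0.2 kcal/mol; none of these numbers says how accurate the continuum model is.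

For this pair the gap's move is 0.3 kcal/mol: within the 0.4 kcal/mol that covers eight cases of ten; and the order stands: the lower barrier is the methoxy member's in the gas phase and in the conductor-like model of toluene.

How often such an estimate holds was counted on some computed cases of the class; for further cases it may hold less often.

Outside that comparison, on the same geometries, the more reliable ωB97M-V/def2-TZVP gives gas-phase barriers of 10.0 kcal/mol for the methoxy member and 19.8 kcal/mol for the methyl member.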